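What does it cost this aryl radical to bond to its own allyl group?

Here is the step as drawn: `[C@@H]1(O)[C@@H]([C@H](O[C@H]1n1c([nH]c(cc1)=O)=O)C(N(c1cnc(c[c:6]1)S[C@@H]1O[C@H](CO)[C@H]([C@@H]([C@H]1O)O)O)C[CH:5]=[CH2:2])=O)O>>O=c1n(ccc([nH]1)=O)[C@@H]1O[C@H](C(=O)N2C[CH:5][CH2:2][c:6]3c2cnc(S[C@H]2[C@@H]([C@@H](O)[C@H](O)[C@H](O2)CO)O)c3)[C@H]([C@H]1O)O`

In kind, the step is an attack of an aryl radical on an allyl group that makes a six-membered ring.

Take the reactant. The radical carbon is C6, a pyridine ring carbon with no hydrogen on it. The ring carbon next door carries the amide nitrogen, and that nitrogen carries the allyl group, whose alkene carbons are C5 and C2. C2 is the terminal carbon. The amide carbonyl links to a sugar ring bearing a uracil, and a sulfur atom on the pyridine links a second sugar.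

In the product, C2-C6 is a new bond, C2-C5 drops to a single bond, and C5 carries the radical. No bond breaks as drawn. The new ring holds C6, the neighbouring ring carbon, the nitrogen, the methylene group, C5 and C2: six atoms.

Two things need settling. How close do C2 and C6 come at the transition state? And how much has the alkene bond stretched there? In the reactant, the calculation yields C2-C5 of length 1.32 Å in the path's first minimum. The transition state shows C2-C6 measuring 2.35 Å in the transition state and C2-C5 at 1.34 Å in the transition state. The optimised product has a C2-C6 distance of 1.50 Å at the product end and C2-C5 at 1.49 Å at the path's end.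

Now for the cost: the measure is gas-phase free energy (low modes after Grimme, at 298 K and 1 atm), from the starting minimum. A neural network potential named OrbMol v2 yielded the geometries and energies. The ring closure has a barrier of 3.5 kcal/mol. A single starting conformer stands behind the barrier.

And where does the step finish? Closing the ring comes with a reaction energy of -38.9 kcal/mol between the path's two minima. The potential aims to copy ωB97M-V in def2-TZVPD.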